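`Cl[C:4]([CH:2]=[CH2:8])=[CH2:9].C[C:1]([N+](=O)[O-])=[CH2:7]`

Two carbon-carbon bonds have to be made in this step, and none is broken outright. C8-C1 forms between the methylene end of the vinyl group in `Cl[C:4]([CH:2]=[CH2:8])=[CH2:9]` and the carbon of `C[C:1]([N+](=O)[O-])=[CH2:7]` that carries both the methyl and the nitro group. C9-C7 forms between the methylene carbon next to the chlorine-bearing C4 and the unsubstituted methylene carbon of the nitroalkene. Around these two new bonds the drawn structures reorganise. C8-C2 drops to a single bond, C4-C9 drops to a single bond, C1-C7 drops to a single bond, and C2-C4 rises to a double bond. The product, `C[C@@:1]1([N+](=O)[O-])[CH2:8][CH:2]=[C:4](Cl)[CH2:9][CH2:7]1`, is a six-membered carbocycle in which C1 is a quaternary stereocentre and the remaining double bond bears the chlorine atom.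

At the saddle point the reacting atoms C1, C8, C2, C4, C9 and C7 form a ring of six atoms, and the located arrangement is the exo one. All stationary points of the step, the saddle point and the minima on both sides of it, were optimised at B3LYP-D3(BJ)/def2-SVP; each of the other levels discussed below enters as a single point on those structures.

What this case can show is limited to one matter. How high is the barrier at the geometry's own level, and what value does each of the other levels assign to it? How does the energy of reaction come out across these levels? By how much does each level differ from the geometry's own?

A convention is needed before any value is quoted: the level is B3LYP-D3(BJ)/def2-SVP in the gas phase and the energies are given in electronic energy, unless something else is named; a barrier is counted from the separated molecules. For the barriers, with the saddle point and the minima on both sides kept as optimised at B3LYP-D3(BJ)/def2-SVP, the barrier in electronic energy above the separated molecules in the gas phase comes to 9.8 kcal/mol at B3LYP-D3(BJ)/def2-SVP, 8.8 kcal/mol at B3LYP-D3(BJ)/6-31G(d), 10.8 kcal/mol at PBE0-D3(BJ)/def2-TZVP, 14.1 kcal/mol at ωB97X-D/def2-SVP and 17.4 kcal/mol at ωB97X-D/def2-TZVP.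

The reaction energies are treated separately. The geometry's own level yields a reaction energy in electronic energy between the separate, relaxed molecules of the two sides at B3LYP-D3(BJ)/def2-SVP in the gas phase that comes to -49.7 kcal/mol. With the other basis set on this functional the calculation finds a reaction energy in electronic energy between the separate, relaxed molecules of the two sides at B3LYP-D3(BJ)/6-31G(d)//B3LYP-D3(BJ)/def2-SVP in the gas phase that comes to -49.6 kcal/mol. Next comes a reaction energy in electronic energy between the separate, relaxed molecules of the two sides at PBE0-D3(BJ)/def2-TZVP//B3LYP-D3(BJ)/def2-SVP in the gas phase that comes to -53.2 kcal/mol. The remaining two levels give a reaction energy in electronic energy between the separate, relaxed molecules of the two sides at ωB97X-D/def2-SVP//B3LYP-D3(BJ)/def2-SVP in the gas phase that comes to -57.4 kcal/mol and a reaction energy in electronic energy between the separate, relaxed molecules of the two sides at ωB97X-D/def2-TZVP//B3LYP-D3(BJ)/def2-SVP in the gas phase that comes to -50.0 kcal/mol.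

There remain the shifts of the barrier, taken in that order of levels. Set against B3LYP-D3(BJ)/def2-SVP, B3LYP-D3(BJ)/6-31G(d)//B3LYP-D3(BJ)/def2-SVP moves the barrier, counted from the separated molecules, by 1.0 kcal/mol, which counts as about the same, both in electronic energy in the gas phase. Set against B3LYP-D3(BJ)/def2-SVP, ωB97X-D/def2-SVP//B3LYP-D3(BJ)/def2-SVP raises the barrier, counted from the separated molecules, by 4.3 kcal/mol, both in electronic energy in the gas phase. Set against B3LYP-D3(BJ)/def2-SVP, ωB97X-D/def2-TZVP//B3LYP-D3(BJ)/def2-SVP raises the barrier, counted from the separated molecules, by 7.6 kcal/mol, both in electronic energy in the gas phase.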